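Let us put the two isomers side by side and read what is drawn. The reactant is `C[C@@H:1]([O:9]O)[C:3](N)(N)[OH:2]` and the product is `C[C@H:1]([OH:2])[C:3](N)(N)[O:9]O`. C1 carries a methyl group, a hydrogen and the hydroperoxy group, which is attached through O9. Its neighbour C3 carries two amino groups and the hydroxyl oxygen O2. In the product the two oxygen substituents have traded places. So four bonds are involved: C3-O2 breaks, C1-O9 breaks, C1-O2 forms, C3-O9 forms. The reacting atoms C1, C3, O2 and O9 make a ring of four atoms at the transition state. The stereodescriptor at C1 is also drawn differently on the two sides.

What would somebody say who has only this drawing? The forecaster reasoned that the two nitrogen lone pairs on C3 should share a positive centre there. It thought that C1 would support a cation poorly with only a methyl group to help. The forecaster expected C3-O2 to stretch first, and it expected O9 to swing across and bridge onto C3 while C1-O9 would still be intact. Only then, the forecaster reasoned, would C1-O9 lengthen and O2 close onto C1. The forecaster therefore pictured a path in two stages, a loosening with bridging that would be succeeded by an opening with recapture. The forecaster argued that the nitrogens could not remove the cost of parting a hydroxyl group with nothing around to assist. It guessed a barrier on that footing, and it expected the transition state to be central, near the bridged arrangement.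

Now we walk the path itself, and we need our conventions on the board. For the energies, what follows is electronic energy at B3LYP-D3(BJ)/def2-SVP in the gas phase wherever nothing else is named, with each barrier counted from the minimum at the reactant end of the path. For the bonding, charges are IAO charges and bond orders are Wiberg bond orders in the IAO basis.

We stop at a place on the way up and look at all four contacts of the ring, keeping an eye on O9 and its two carbons: 26% into the stretch of the path in which the bonds change, the electronic energy at B3LYP-D3(BJ)/def2-SVP in the gas phase stands at 53.6 kcal/mol above the minimum at the reactant end of the path; C3-O9 is 2.42 Å long (bond order 0.02), C1-O2 is 2.08 Å long (0.18), C3-O2 is 2.04 Å long (0.36), C1-O9 is 1.71 Å long (0.66).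

Where does the top lie? In the calculation, the transition state lies at 36% of the stretch of the path in which the bonds change. The summit of this path stands for a barrier in electronic energy above the minimum at the reactant end of the path at B3LYP-D3(BJ)/def2-SVP in the gas phase that comes to 61.1 kcal/mol. A single-point energy on the same geometries yields a barrier in electronic energy above the minimum at the reactant end of the path at ωB97M-V/def2-TZVP//B3LYP-D3(BJ)/def2-SVP in the gas phase that comes to 66.1 kcal/mol. On the height, then, the blind forecast of 42.0 kcal/mol for the barrier in electronic energy above the minimum at the reactant end of the path at B3LYP-D3(BJ)/def2-SVP in the gas phase lies 19.1 kcal/mol under the calculated value.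

How do the four bonds stand relative to one another at that summit? Around C3, at the transition state, C3-O2 is further along than C3-O9. Around O9, at the transition state, C1-O9 is further along than C3-O9. The blind forecast that the transition state would be central holds: judged by how far the bond changes have come, the transition state is central.

Next we ask for the sequence over the whole stretch. For the pair that shares C3, along the path C3-O2 changes before C3-O9. For the two bonds being made, along the path C1-O2 changes before C3-O9. So the forecast that O2 would close onto C1 only after O9 had bridged onto C3 does not hold. The marker for the contact from O9 to C3 is that C3-O9 reaches half of its change at 80% of the stretch of the path in which the bonds change. As to the two bonds of O9, the blind forecast that C3-O9 would change before C1-O9 along the path does not hold: along the path C3-O9 lags behind C1-O9.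

What about the outline of the path? The forecast that the path would run in two stages does not hold: the path runs in one stage.

Finally we go to the product end and look at what O9 and C3 have become to each other, with the other three contacts beside them: 99% into the stretch of the path in which the bonds change, the electronic energy at B3LYP-D3(BJ)/def2-SVP in the gas phase stands at 9.6 kcal/mol above the minimum at the reactant end of the path; C3-O9 is 1.66 Å long (bond order 0.68), C1-O2 is 1.41 Å long (0.98), C3-O2 is 2.48 Å long (0.03), C1-O9 is 2.43 Å long (0.02).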